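`c1ccc([C@@H:2]2[CH:8]=[CH:3][S:4]2)cc1`

Before any number, look at what is drawn. The group on C2 is what sets the four rings apart. In `[CH:3]1=[CH:8][C@@H:2](c2ccccc2)[S:4]1` C2 carries a phenyl ring, in `Brc1ccc([C@@H:2]2[CH:8]=[CH:3][S:4]2)cc1` a 4-bromophenyl ring, in `Clc1ccc([C@H:2]2[CH:8]=[CH:3][S:4]2)cc1` a 4-chlorophenyl ring and in `C[C@@H:2]1[CH:8]=[CH:3][S:4]1` a methyl group. C2 also holds one hydrogen in every case. The rest of the ring stays the same: four atoms, C2, C8, C3 and S4, with a double bond between C8 and C3 and sulfur joined to both C2 and C3. C8 and C3 each carry a hydrogen and nothing else.

The reaction is one ring opening, written here for the phenyl member: `c1ccc([C@@H:2]2[CH:8]=[CH:3][S:4]2)cc1>>c1ccc(/[CH:2]=[CH:8]/[CH:3]=[S:4])cc1`. S4-C2 breaks. S4-C3 rises to a double bond, C8-C2 rises to a double bond, and C3-C8 drops to a single bond. What comes out is an open chain with a carbon-sulfur double bond at one end and the varied group at the other, as in `S=C/C=C/c1ccccc1`. The varied group therefore sits directly on the carbon that gives up its bond to sulfur.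

The members fall into two groups as drawn. Three have a benzene ring on C2, and two of those carry a halogen at the ring position opposite C2. The fourth has a methyl group and no ring at all.

A forecaster working from these drawings alone would start at C2. The forecaster pictured C2 going from a tetrahedral carbon towards a planar one as the bond to sulfur lengthened. It reasoned that a p orbital would develop there and end up in the new double bond. The forecaster expected that any group able to overlap with that orbital would lower the barrier. A phenyl ring should do this well by spreading out any radical or positive character that gathers on C2. A methyl group should give only weak help, and it should carry the highest barrier of the four by a clear margin. The forecaster argued that the para halogens would pull electrons out of the ring and slightly raise the barrier over plain phenyl. Their donation back into the ring should offset part of this and should leave some of the effect standing. The forecaster judged that bromine would pull a little less than chlorine. That would put the 4-bromophenyl member marginally below the 4-chlorophenyl member, with both above the phenyl member and all three well below the methyl member.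

Now for the energies: unless something else is named, an energy here is an electronic energy at ωB97M-V/def2-TZVP on geometries from B3LYP-D3(BJ)/def2-SVP in the gas phase, and a barrier is counted from the reactant at its lowest located minimum. The blind forecast that the barriers would rise in the order the phenyl member, the 4-bromophenyl member, the 4-chlorophenyl member and the methyl member holds as far as the calculation tells them apart: in rising order of the barrier in electronic energy above the reactant at its lowest located minimum at ωB97M-V/def2-TZVP//B3LYP-D3(BJ)/def2-SVP in the gas phase: the phenyl member, 21.9 kcal/mol, and the 4-chlorophenyl member, 22.2 kcal/mol, and the 4-bromophenyl member, 22.3 kcal/mol, about the same; the methyl member, 26.5 kcal/mol. The spread comes to a range of 4.6 kcal/mol between the lowest and the highest value of the barrier in electronic energy above the reactant at its lowest located minimum at ωB97M-V/def2-TZVP//B3LYP-D3(BJ)/def2-SVP in the gas phase in the series.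

What else changes from one ring to the next? One thing to check is the energy between the two ends of the reaction, the closed ring on one side and the open chain on the other. In rising order of the reaction energy in electronic energy between the separate, relaxed molecules of the two sides at ωB97M-V/def2-TZVP//B3LYP-D3(BJ)/def2-SVP in the gas phase: the phenyl member, -7.2 kcal/mol, and the 4-chlorophenyl member, -6.8 kcal/mol, and the 4-bromophenyl member, -6.7 kcal/mol, about the same; the methyl member, -5.1 kcal/mol.

The next thing a chemist wants to know is how far the ring has opened at the top of the climb. From here on, charges are IAO charges and bond orders are Wiberg bond orders in the IAO basis, at B3LYP-D3(BJ)/def2-SVP. The transition state is central in all four members. Now the bond that breaks, taken member by member: S4-C2 has covered 51% of the way to its product bond order at the transition state of the phenyl member, S4-C2 has covered 51% of the way to its product bond order at the transition state of the 4-bromophenyl member, and S4-C2 has covered 51% of the way to its product bond order at the transition state of the 4-chlorophenyl member. On the methyl side, S4-C2 has covered 47% of the way to its product bond order at the transition state of the methyl member.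

The same bond can also be read as a plain distance. The calculation has S4-C2 measuring 2.48 Å at the transition state of the phenyl member, S4-C2 measuring 2.48 Å at the transition state of the 4-bromophenyl member and S4-C2 measuring 2.48 Å at the transition state of the 4-chlorophenyl member. For the methyl ring it has S4-C2 measuring 2.47 Å at the transition state of the methyl member.

Charges remain, at the two atoms that part company. In rising order of the charge on C2 at the transition state: the 4-bromophenyl member, -0.04 e, and the 4-chlorophenyl member, -0.04 e, and the phenyl member, -0.04 e, about the same; the methyl member, 0.00 e. The sulfur end shows -0.09 e on S4 at the transition state of the phenyl member, -0.09 e on S4 at the transition state of the 4-bromophenyl member and -0.09 e on S4 at the transition state of the 4-chlorophenyl member. The methyl ring comes in with -0.09 e on S4 at the transition state of the methyl member.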